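`O=C1CC[N+:9](=[CH2:6])[N-:1]1.C[CH:7]=[CH2:5]>>C[C@@H:7]1[N:1]2C(=O)CC[N:9]2[CH2:6][CH2:5]1`

`O=C1CC[N+:9](=[CH2:6])[N-:1]1.NC(=O)[CH:7]=[CH2:5]>>NC(=O)[C@@H:7]1[N:1]2C(=O)CC[N:9]2[CH2:6][CH2:5]1`

The two reactions shown share their class: either one, taken from left to right as drawn, is a 1,3-dipolar cycloaddition of an azomethine imine to an alkene.

The two drawings differ at one place, the group on C7: a methyl group in the methyl member, a carbamoyl group in the carbamoyl member. The left-hand side of each reaction holds two separate molecules. One is common to both members: a five-membered ring of N1, N9, two methylene carbons and a carbonyl carbon, with the formal negative charge on N1, the formal positive charge on N9, and a double bond from N9 to the exocyclic carbon C6. The other is an alkene with its double bond between C5, a terminal carbon, and C7. The right-hand side holds one neutral bicyclic molecule. C6-C5 forms, and N1-C7 forms. C6-N9 drops to a single bond, and C5-C7 drops to a single bond; no connection between two atoms is gone. A new five-membered ring closes through N1, N9, C6, C5 and C7, and it shares N1 and N9 with the old ring. The changed group sits directly on C7, an atom whose bonds change, on both sides: on an alkene carbon at the left, on a ring carbon bonded to N1 and C5 at the right.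

A reaction energy is, for both members, the difference between the separate, relaxed molecules of the two sides, left-hand side subtracted from right-hand side; the four numbers rest on the structures optimised at B3LYP-D3(BJ)/def2-SVP; which member has the lower, that is the more negative, reaction energy is said only for differences above 1.0 kcal/mol; gas phase and electronic energy are common to the four reaction energies.

The reaction energies at B3LYP-D3(BJ)/def2-SVP are -44.6 kcal/mol (the methyl member) and -49.1 kcal/mol (the carbamoyl member); the two differ by 4.5 kcal/mol, with the carbamoyl member the lower.

The methyl member has a reaction energy of -46.7 kcal/mol at ωB97M-V/def2-TZVP, the carbamoyl member one of -49.5 kcal/mol, so that the carbamoyl member lies 2.8 kcal/mol lower.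

The difference, the carbamoyl member's reaction energy less the methyl member's, is itself a reaction energy: that of a formal exchange, the carbamoyl member's reaction run forwards and the methyl member's run backwards.

On going from B3LYP-D3(BJ)/def2-SVP to ωB97M-V/def2-TZVP the reaction energy of the methyl member shifts by -2.1 kcal/mol, the one of the carbamoyl member by -0.4 kcal/mol; the difference was -4.5 kcal/mol and becomes -2.8 kcal/mol: a change of 1.7 kcal/mol.

Within the class (288 counted pairs from 303 reactions), the median sizes are 2.0 kcal/mol for the shift of a reaction energy and 0.5 kcal/mol for the change of a difference; in eight pairs out of ten the change stays at 1.0 kcal/mol or less; of 200 pairs with a lower member at B3LYP-D3(BJ)/def2-SVP, that member is still the lower at ωB97M-V/def2-TZVP in 180, the other one in none, and the call is too close in 20; this pair is one of the pairs counted for the class.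

In the case of one more pair from this class, carry the difference at B3LYP-D3(BJ)/def2-SVP over unchanged; eight times out of ten the difference at ωB97M-V/def2-TZVP lies within 1.0 kcal/mol of that; in 180 of the 200 ranked pairs the lower member stays the same; for a single reaction energy the median shift is 2.0 kcal/mol: at least twice a difference's 0.5 kcal/mol; the accuracy of either level is not what these counts test.

For this pair the rule is off by 1.7 kcal/mol, a miss outside the 1.0 kcal/mol that covers eight pairs in ten; the carbamoyl member stays the lower member, at B3LYP-D3(BJ)/def2-SVP and at ωB97M-V/def2-TZVP.

How often such an estimate holds was counted on some computed cases of the class; for further cases it may hold less often.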